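Which bonds change between the labelled atoms of this step, and how high is its barrier? The groups at the reacting atoms can be read off the reaction as drawn, `N#C[C:5]1=[C:9](C#N)[C@@:7]2(c3ccc(Br)cc3)[CH:2]=[CH:1][C@@H:11]1[CH2:4][CH2:3]2>>N#C[c:5]1[c:9](C#N)[c:7](-c2ccc(Br)cc2)[cH:2][cH:1][cH:11]1.[CH2:4]=[CH2:3]`. As drawn, from left to right, this step is a retro-Diels-Alder loss of an alkene from a bicyclooctadiene to an arene. The reactant `N#C[C:5]1=[C:9](C#N)[C@@:7]2(c3ccc(Br)cc3)[CH:2]=[CH:1][C@@H:11]1[CH2:4][CH2:3]2` has two bridgeheads, C7 and C11, joined by three bridges of two carbons each. C7 bears a para-bromophenyl group and has no hydrogen, while C11 bears a hydrogen. Each bridgehead carries three ring bonds: C7 to C9, C2 and C3, and C11 to C5, C1 and C4. One bridge is the double bond C9-C5, and each of its carbons carries a cyano group, with C9 next to C7 and C5 next to C11. The second bridge is the double bond C1-C2, with one hydrogen on each carbon, C2 next to C7 and C1 next to C11. The third bridge holds two methylene carbons, C3 on C7 and C4 on C11. The bromine stands opposite the aryl carbon joined to C7, and the bonds of that aryl ring stay as drawn. Two bonds break, C7-C3 and C11-C4. C4-C3 rises to a double bond, and this pair of carbons leaves as ethene, `C=C`. C7-C9, C7-C2, C5-C11 and C11-C1, drawn single in the reactant, gain double-bond character, and the double bonds C9-C5 and C1-C2 become bonds of the new ring. What is new in `N#C[c:5]1[cH:11][cH:1][cH:2][c:7](-c2ccc(Br)cc2)[c:9]1C#N` is a benzene ring of C5, C9, C7, C2, C1 and C11, in which C5 and C9 bear the cyano groups, C7 bears the para-bromophenyl group, and C2, C1 and C11 bear one hydrogen each. Barriers from the reactant at its lowest located minimum, in electronic energy, in the gas phase, on geometries optimised at B3LYP-D3(BJ)/def2-SVP. At M06-2X/def2-TZVP this step's barrier is 31.7 kcal/mol, at ωB97M-V/def2-TZVP 35.1 kcal/mol: a move by +3.4 kcal/mol. Among the 112 steps of its class computed alike the median move is +3.2 kcal/mol; between +2.9 kcal/mol and +3.5 kcal/mol lie eight of ten: this step lies inside that span. In eight of ten or more of these steps the class's median, added to the barrier at M06-2X/def2-TZVP, gave the barrier at ωB97M-V/def2-TZVP to within 0.3 kcal/mol: on a next step of the class computed alike allow for that much. This step's own sum, 34.9 kcal/mol, misses its barrier at ωB97M-V/def2-TZVP by 0.2 kcal/mol: within the allowance; with nothing added the two barriers lie 3.4 kcal/mol apart; this step is itself among the 112 steps counted.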